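On the left of `C[C:2]#[N+:7][CH2-:9].CO[C:6]#[C:8]C>>CO[C:6]1=[C:8](C)[C:2](C)=[N:7][CH2:9]1`, C2 carries a methyl group and is triply bonded to N7, which bears the formal positive charge. N7 also holds C9, a methylene end with the formal negative charge. On the other partner, C6 carries the methoxy group and C8 a methyl group, and these two carbons share a triple bond. As drawn, from left to right, this step is a 1,3-dipolar cycloaddition of a nitrile ylide to an alkyne. Two bonds form, C2-C8 and C9-C6. The product is a five-membered ring. That ring holds a carbon-carbon double bond and a carbon-nitrogen double bond.

The forecaster judged the nitrile ylide a highly reactive dipole with a strongly nucleophilic C9. The forecaster reasoned that the methoxy group made the alkyne electron-rich and that the orbital match would be less favorable. The forecaster mistakenly reasoned that oxygen lone-pair donation made C6 the less electrophilic alkyne carbon, though in an alkynyl ether the oxygen-bearing carbon is the more electrophilic one. It expected these effects to raise the barrier above that of an ideal partner, and it expected the reactivity of the dipole to hold the barrier back. For the reaction energy, the forecaster reasoned that turning the ylide and an alkyne pi bond into two strong new bonds would release energy.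

How high is the climb? For the numbers that answer this, unless something else is named, an energy here is an electronic energy at ωB97M-V/def2-TZVP on geometries from B3LYP-D3(BJ)/def2-SVP in the gas phase and a barrier is counted from the separated molecules. The calculation gives a barrier that comes to 9.9 kcal/mol above the separated molecules, in electronic energy at ωB97M-V/def2-TZVP//B3LYP-D3(BJ)/def2-SVP in the gas phase. The blind forecast of 12.0 kcal/mol for the barrier in electronic energy above the separated molecules at ωB97M-V/def2-TZVP//B3LYP-D3(BJ)/def2-SVP in the gas phase lies 2.1 kcal/mol over the calculated value.

That figure is a bare electronic energy. Zero-point energy is the vibrational energy that a molecule keeps even in its lowest vibrational state. Going from electronic energy to electronic energy with zero-point energy at B3LYP-D3(BJ)/def2-SVP in the gas phase moves the barrier, counted from the separated molecules, by 0.9 kcal/mol: the two values count as about the same. Enthalpy is the next kind of energy. Going from electronic energy to enthalpy at B3LYP-D3(BJ)/def2-SVP in the gas phase moves the barrier, counted from the separated molecules, by 0.4 kcal/mol: the two values count as about the same. Free energy comes after it. Going from electronic energy to free energy (harmonic, 1 atm) at B3LYP-D3(BJ)/def2-SVP in the gas phase raises the barrier, counted from the separated molecules, by 13.2 kcal/mol. The treatment of low modes gives a barrier that comes to 23.3 kcal/mol above the separated molecules, in free energy (low modes after Grimme, 1 atm) at ωB97M-V/def2-TZVP//B3LYP-D3(BJ)/def2-SVP in the gas phase. The standard state is the last change of this kind. Going from electronic energy to free energy (low modes after Grimme, 1 M) at B3LYP-D3(BJ)/def2-SVP in the gas phase raises the barrier, counted from the separated molecules, by 11.5 kcal/mol.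

The structures stay the same when the level of theory is varied. Level after level on the same structures (the saddle point and the minima on both sides, from B3LYP-D3(BJ)/def2-SVP), the barrier in electronic energy above the separated molecules in the gas phase reads 7.9 kcal/mol at B3LYP-D3(BJ)/def2-SVP, 9.4 kcal/mol at B3LYP-D3(BJ)/def2-TZVP, 7.7 kcal/mol at M06-2X/6-31G(d), 7.1 kcal/mol at PBE0-D3(BJ)/def2-SVP and 9.9 kcal/mol at ωB97M-V/def2-TZVP.

Solvent shifts come last. At B3LYP-D3(BJ)/def2-SVP, in electronic energy, a conductor-like polarizable continuum model of acetonitrile in place of the gas phase raises the barrier, counted from the separated molecules, by 1.8 kcal/mol.

What remains is where the step leads. The step ends with a -100.9 kcal/mol reaction energy between the minima at the two ends of the path, in electronic energy at ωB97M-V/def2-TZVP//B3LYP-D3(BJ)/def2-SVP in the gas phase. Last comes a -105.2 kcal/mol reaction energy between the separate, relaxed molecules of the two sides, in electronic energy at ωB97M-V/def2-TZVP//B3LYP-D3(BJ)/def2-SVP in the gas phase. The blind forecast of -66.0 kcal/mol for the reaction energy in electronic energy between the separate, relaxed molecules of the two sides at ωB97M-V/def2-TZVP//B3LYP-D3(BJ)/def2-SVP in the gas phase lies 39.2 kcal/mol over the calculated value.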